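The ring to watch has five atoms, and the reaction as drawn shows all of them: `c1ccc([CH:2]=[N+:8]=[N-:1])cc1.COC(=O)C[C:5]#[CH:9]>>COC(=O)C[C:5]1=[CH:9][N:1]=[N:8][C@H:2]1c1ccccc1`. The step drawn here, read from left to right, is a 1,3-dipolar cycloaddition of a diazo compound to an alkyne. Take the diazo partner, `[N-:1]=[N+:8]=[CH:2]c1ccccc1`. Its carbon, C2, carries the phenyl ring and one hydrogen and is double-bonded to N8, and N8 is double-bonded to the outer nitrogen, N1. Take the other partner, `[CH:9]#[C:5]CC(=O)OC`. C5 and C9 share the triple bond; C9 carries one hydrogen, and C5 carries the methylene group that leads to the methyl ester. Walk round the ring on the product side and the atoms run C2, N8, N1, C9, C5, and back to C2. Two bonds form, C2-C5 and N1-C9. C2-N8 drops to a single bond. C5-C9 is drawn triple on the reactant side and double on the product side. The ester group stays on C5 and the phenyl ring stays on C2, now a ring carbon with four different neighbours: hydrogen, the phenyl ring, N8 and C5. So the drawing fixes which ends meet: the carbon of the diazo group goes to the substituted end of the triple bond, and the outer nitrogen goes to the end that bears hydrogen.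

What the calculation adds is energy and bond order along the path. From here on, unless the sentence names something else, read every energy as electronic energy at B3LYP-D3(BJ)/def2-SVP in the gas phase and every barrier as measured from the complex of the two partners. By bond order is meant the Wiberg bond order in the IAO basis. How far apart do C2 and C5, and N1 and C9, stand near the start of the stretch in which the bonds change, and how high is the energy there? 4% into the stretch of the path in which the bonds change, the electronic energy at B3LYP-D3(BJ)/def2-SVP in the gas phase stands at 11.5 kcal/mol above the complex of the two partners; C2-C5 is 2.61 Å long (bond order 0.06), N1-C9 is 2.54 Å long (0.07). Where does the transition state lie? The transition state comes at 33% of the stretch of the path in which the bonds change. How high is it? The calculation puts the climb to that point at a 19.2 kcal/mol barrier above the complex of the two partners, in electronic energy at B3LYP-D3(BJ)/def2-SVP in the gas phase. The same climb comes out as a 21.8 kcal/mol barrier above the complex of the two partners, in electronic energy at ωB97M-V/def2-TZVP//B3LYP-D3(BJ)/def2-SVP in the gas phase. Is this transition state early or late? Early or late is judged here by the bond orders: on average the two forming bonds have come 27% of their way at the transition state (early under 40%, late over 60%), which makes it early; the place on the way, in per cent of the stretch, is a second measure. Along the path the bonds change in one stage.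

What do C2-C5 and N1-C9 look like toward the close of the stretch? 99% into the stretch of the path in which the bonds change, the electronic energy at B3LYP-D3(BJ)/def2-SVP in the gas phase stands at 36.3 kcal/mol below the complex of the two partners; C2-C5 is 1.56 Å long (bond order 0.96), N1-C9 is 1.55 Å long (1.02). The point at 99% of that stretch is not the path's end: its energy stands 7.0 kcal/mol above the minimum at the product end of the path. The step has a reaction energy of -43.3 kcal/mol between the minima at the two ends of the path, in electronic energy at B3LYP-D3(BJ)/def2-SVP in the gas phase.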